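Question: how high is the barrier, how long are the two forming bonds at the saddle point, and where on the path does the saddle point lie, when `CC(=O)[C:1]#[N+:9][O-:7]` adds to `[CH:2]#[C:6]c1ccccn1` to give `CC(=O)c1cc(-c2ccccn2)on1`?

The forecaster could see the drawn structures, the list of bonds that change, and the level and medium of the calculation; it could see no energy, no length and no bond order. What anyone can read off the drawing is this. Partner A is `CC(=O)[C:1]#[N+:9][O-:7]`, which bears C1, O7 and N9, and partner B is `[CH:2]#[C:6]c1ccccn1`, which bears C2 and C6. C1 carries an acetyl group, C6 carries a pyridyl ring, and C2 is the end of the alkyne that bears hydrogen. The bond C1-C2 forms and the bond O7-C6 forms, so a five-membered ring of one oxygen, one nitrogen and three carbons closes in the product.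

The forecaster reasoned that the acetyl group would pull the empty orbital of the nitrile oxide down. It reasoned that this orbital would pair with the filled orbital of the alkyne, whose bigger lobe it expected on C2. The pyridyl group was thought to dampen the alkyne somewhat, but the forecaster expected the acetyl group to make up for that. The forecaster assumed that bringing two free molecules into one would add an entropic cost on top of the electronic barrier, and from these two parts it guessed the free-energy barrier. The carbon-carbon contact should, in the forecaster's view, be the stronger orbital pairing, so it expected C1-C2 to be the shorter of the two forming distances. The forecaster thought that trading pi bonds for two sigma bonds and a new heterocycle should release much free energy, so it expected a saddle point that looks like the reactants.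

Now to the geometry of the optimised saddle point, where the reacting atoms form a ring of five. The carbon-carbon contact shows a C1-C2 distance of 2.11 Å at the transition state. The forecast of 2.20 Å for C1-C2 is 0.09 Å longer than the calculated value and counts as a hit. For the other contact the structure has an O7-C6 distance of 2.88 Å. On this oxygen-carbon distance, the forecast of 2.45 Å for O7-C6 is 0.43 Å shorter than the calculated value.

The next matter is how much bonding these distances carry. For what comes now, charges are IAO charges and bond orders are Wiberg bond orders in the IAO basis, at B3LYP-D3(BJ)/def2-SVP. In the calculation C1-C2 has made 22% of its change in bond order at the transition state, and O7-C6 has made 9% of its change in bond order. On average the two forming bonds stand at 16% of their change in bond order. As to the place of the saddle point on the path, the blind forecast that the transition state would be early holds: the transition state is early.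

The energy remains. By convention, energies are given in free energy (low modes after Grimme, 1 atm) at ωB97M-V/def2-TZVP//B3LYP-D3(BJ)/def2-SVP in the gas phase, unless something else is named, and a barrier is counted from the separated molecules. The cost of reaching the saddle point geometry can be split between the two molecules: the 12.2 kcal/mol of electronic energy to distort partner A, the 3.0 kcal/mol of electronic energy to distort partner B and the electronic interaction energy of -11.0 kcal/mol between them add up to the barrier of 4.2 kcal/mol in electronic energy above the separated molecules at B3LYP-D3(BJ)/def2-SVP in the gas phase. The product side is characterised by a reaction energy in free energy (low modes after Grimme, 1 atm) between the separate, relaxed molecules of the two sides at ωB97M-V/def2-TZVP//B3LYP-D3(BJ)/def2-SVP in the gas phase that comes to -72.7 kcal/mol. The climb itself comes out as a 23.6 kcal/mol barrier in free energy (low modes after Grimme, 1 atm) above the separated molecules at ωB97M-V/def2-TZVP//B3LYP-D3(BJ)/def2-SVP in the gas phase. Regarding that height, the blind forecast of 22.0 kcal/mol for the barrier in free energy (low modes after Grimme, 1 atm) above the separated molecules at ωB97M-V/def2-TZVP//B3LYP-D3(BJ)/def2-SVP in the gas phase lies 1.6 kcal/mol under the calculated value and counts as a hit.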